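What sits on the reacting atoms, before any energy is asked for? The step as drawn is `CCC[C:8]([CH:9]=[CH2:4])=[CH2:1].FC[CH:5]=[O:7]>>CCC[C:8]1=[CH:9][CH2:4][O:7][C@@H:5](CF)[CH2:1]1`. C8 carries the propyl group and is bonded to C1 and C9, while C1 and C4 are methylene ends. C5 is the aldehyde carbon, double-bonded to O7, and it carries the fluoromethyl group.

Which bonds must change? C1-C5 forms and C4-O7 forms, closing a ring of six atoms. C1-C8, C9-C4 and C5-O7 drop to a single bond, and C8-C9 rises to a double bond. The step drawn here, read from left to right, is a hetero-Diels-Alder reaction of a diene with a heterodienophile.

What could one foresee from this drawing alone? The forecaster reasoned that the fluoromethyl group would pull electron density from the carbonyl and make the aldehyde a somewhat better partner. The forecaster judged that an aldehyde with no catalyst would still be reluctant and that the barrier should stay high. The forecaster expected the swap of two pi bonds for two sigma bonds to release energy and the step to be moderately exothermic. The forecaster reasoned that giving up the strong carbonyl pi bond would yield less than an all-carbon ring closure, and that the diene would lose some conjugation.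

At the transition state the reacting atoms form a ring of six atoms, in the exo arrangement. How high does that point lie, and on which scale? Here the level is ωB97M-V/def2-TZVP//B3LYP-D3(BJ)/def2-SVP in the gas phase, energies are told in electronic energy and a barrier is measured from the separated molecules, save where something else is named. The calculation finds a barrier of 21.4 kcal/mol in electronic energy above the separated molecules at ωB97M-V/def2-TZVP//B3LYP-D3(BJ)/def2-SVP in the gas phase. The blind forecast of 27.0 kcal/mol for the barrier in electronic energy above the separated molecules at ωB97M-V/def2-TZVP//B3LYP-D3(BJ)/def2-SVP in the gas phase lies 5.6 kcal/mol over the calculated value.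

Is a bare electronic energy the right quantity to quote? Zero-point energy is the energy of vibration that a molecule keeps even in its lowest state. With that term the step has a barrier of 23.9 kcal/mol in electronic energy with zero-point energy above the separated molecules at ωB97M-V/def2-TZVP//B3LYP-D3(BJ)/def2-SVP in the gas phase. Enthalpy comes next, with a barrier of 22.8 kcal/mol in enthalpy above the separated molecules at ωB97M-V/def2-TZVP//B3LYP-D3(BJ)/def2-SVP in the gas phase. What does free energy say? The same saddle point carries a barrier of 37.8 kcal/mol in free energy (harmonic, 1 atm) above the separated molecules at ωB97M-V/def2-TZVP//B3LYP-D3(BJ)/def2-SVP in the gas phase. Does the handling of the low modes matter? Their treatment after Grimme yields a barrier of 37.9 kcal/mol in free energy (low modes after Grimme, 1 atm) above the separated molecules at ωB97M-V/def2-TZVP//B3LYP-D3(BJ)/def2-SVP in the gas phase. And the standard state? Its change yields a barrier of 35.9 kcal/mol in free energy (harmonic, 1 M) above the separated molecules at ωB97M-V/def2-TZVP//B3LYP-D3(BJ)/def2-SVP in the gas phase. Both changes at once yield a barrier of 36.0 kcal/mol in free energy (low modes after Grimme, 1 M) above the separated molecules at ωB97M-V/def2-TZVP//B3LYP-D3(BJ)/def2-SVP in the gas phase.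

How much hangs on the functional and basis set? Level after level on the same structures (the saddle point and the minima on both sides, from B3LYP-D3(BJ)/def2-SVP), the barrier in electronic energy above the separated molecules in the gas phase reads 14.7 kcal/mol at B3LYP-D3(BJ)/def2-SVP, 16.9 kcal/mol at M06-2X/6-31G(d), 13.2 kcal/mol at PBE0-D3(BJ)/def2-SVP, 21.0 kcal/mol at ωB97X-D/6-311+G(d,p) and 21.4 kcal/mol at ωB97M-V/def2-TZVP. Set against the level of the geometry, from B3LYP-D3(BJ)/def2-SVP to M06-2X/6-31G(d)//B3LYP-D3(BJ)/def2-SVP the barrier, counted from the separated molecules, rises by 2.2 kcal/mol; both barriers are in electronic energy in the gas phase. Next, from B3LYP-D3(BJ)/def2-SVP to PBE0-D3(BJ)/def2-SVP//B3LYP-D3(BJ)/def2-SVP the barrier, counted from the separated molecules, falls by 1.5 kcal/mol; both barriers are in electronic energy in the gas phase. Then from B3LYP-D3(BJ)/def2-SVP to ωB97X-D/6-311+G(d,p)//B3LYP-D3(BJ)/def2-SVP the barrier, counted from the separated molecules, rises by 6.3 kcal/mol; both barriers are in electronic energy in the gas phase.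

Does a continuum medium move the barrier? Start with one treatment: going from the gas phase to a conductor-like polarizable continuum model of acetonitrile at B3LYP-D3(BJ)/def2-SVP, in electronic energy, moves the barrier, counted from the separated molecules, by 0.7 kcal/mol: the two values count as about the same. Next, going from the gas phase to the SMD (solvation model based on density) continuum model of acetonitrile at B3LYP-D3(BJ)/def2-SVP, in electronic energy, moves the barrier, counted from the separated molecules, by 0.5 kcal/mol: the two values count as about the same. Then going from the gas phase to a conductor-like polarizable continuum model of toluene at B3LYP-D3(BJ)/def2-SVP, in electronic energy, moves the barrier, counted from the separated molecules, by 0.4 kcal/mol: the two values count as about the same. Finally, going from the gas phase to the SMD (solvation model based on density) continuum model of toluene at B3LYP-D3(BJ)/def2-SVP, in electronic energy, moves the barrier, counted from the separated molecules, by 0.5 kcal/mol: the two values count as about the same.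

Where does the step lead? The path shows a -28.6 kcal/mol reaction energy in electronic energy between the minima at the two ends of the path at B3LYP-D3(BJ)/def2-SVP in the gas phase. The path also shows a -30.5 kcal/mol reaction energy in electronic energy between the minima at the two ends of the path at ωB97M-V/def2-TZVP//B3LYP-D3(BJ)/def2-SVP in the gas phase. The two sides show a -31.3 kcal/mol reaction energy in electronic energy between the separate, relaxed molecules of the two sides at ωB97M-V/def2-TZVP//B3LYP-D3(BJ)/def2-SVP in the gas phase. The blind forecast of -21.0 kcal/mol for the reaction energy in electronic energy between the separate, relaxed molecules of the two sides at ωB97M-V/def2-TZVP//B3LYP-D3(BJ)/def2-SVP in the gas phase lies 10.3 kcal/mol over the calculated value.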